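In `CC(=O)[C:4]([C:9](C)=[CH2:2])=[N+:6]=[N-:5]>>CC(=O)[C:4]1=[C:9](C)[CH2:2][N:5]=[N:6]1`, the diazo carbon C4 carries an acetyl group and N6, the middle diazo nitrogen with a formal positive charge; the terminal N5 has a formal negative charge. Beside C4 stands C9, which bears a methyl group and a double bond to the methylene end C2. The step drawn here, read from left to right, is a 1,5-electrocyclisation of a vinyldiazo compound to a 3H-pyrazole. One bond forms: C2-N5, joining the methylene end to the terminal nitrogen. C2-C9 and C4-N6 drop to single bonds, and C9-C4 rises to a double bond. The product `CC(=O)[C:4]1=[C:9](C)[CH2:2][N:5]=[N:6]1` is a neutral five-membered ring of C4, C9, C2, N5 and N6, in which C2 is a ring methylene, C9 bears the methyl group and C4 bears the acetyl group. Measured from the reactant at its lowest located minimum, the two barriers share one level, B3LYP-D3(BJ)/def2-SVP in the gas phase, which also gave geometries and harmonic frequencies; in this class one molecule passes through the saddle point. A barrier with zero-point energy is the electronic barrier plus the change in the energy that vibrations retain at absolute zero. In electronic energy the barrier is 25.2 kcal/mol, with zero-point energy 24.0 kcal/mol: this step's correction comes to -1.2 kcal/mol. 74 steps of the class are counted: their median correction is -1.0 kcal/mol, and four of five run from -1.2 kcal/mol to -0.8 kcal/mol; this step's correction lies at the lower end of that range. On a further step of the class take 1.0 kcal/mol off the electronic barrier and keep a margin of 0.2 kcal/mol: that held in at least four of five counted steps. Here: 24.2 kcal/mol with the median correction, 24.0 kcal/mol by the calculation: 0.2 kcal/mol apart, inside the margin.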